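Read off the structures as drawn, the nitrile ylide `C[C:1]#[N+:3][CH2-:6]` carries a methyl group on C1 and two hydrogens on C6, while the alkene `C[N:5](C)/[CH:8]=[CH:2]/C=O` carries a dimethylamino group, attached through N5, on C8 and an aldehyde group on C2; each of these two alkene carbons also bears one hydrogen. The product is `C[C:1]1=[N:3][CH2:6][C@@H:2](C=O)[C@@H:8]1[N:5](C)C`. The step drawn here, read from left to right, is a 1,3-dipolar cycloaddition of a nitrile ylide to an alkene. The ylide is drawn with a triple bond between C1 and N3, a positive formal charge on N3 and a negative formal charge on C6. On the product side, C1-C8 and C6-C2 are new bonds, and no bond is drawn as breaking. C8-C2 drops to a single bond. The carbon-nitrogen triple bond of the ylide appears as a double bond in the product, which carries no formal charges. The new five-membered ring consists of C1, N3, C6, C2 and C8, with N3 as its one nitrogen atom. In it, C1 bears the methyl group and C6 is a methylene group between N3 and C2. C8 bears the dimethylamino group, C2 bears the aldehyde group, and both are drawn as stereocentres with one hydrogen each.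

The comparison is of electronic energies in the gas phase; one set of geometries, optimised at B3LYP-D3(BJ)/def2-SVP, serves both levels; a reaction energy is the difference between the separate, relaxed molecules of the two sides. The reaction energy of this step is -54.5 kcal/mol at B3LYP-D3(BJ)/def2-SVP, -50.9 kcal/mol at B3LYP-D3(BJ)/def2-TZVP: a shift of +3.6 kcal/mol. In this class, with 262 steps counted, the median shift is +4.9 kcal/mol and eight of ten fall between +4.1 kcal/mol and +5.8 kcal/mol; this step is among those counted and lies under that span. As to a further step of the class, add 4.9 kcal/mol to the value at B3LYP-D3(BJ)/def2-SVP, and the result estimates its reaction energy at B3LYP-D3(BJ)/def2-TZVP, usually to within 0.9 kcal/mol (how far the span above reaches from its median); the margin is on the shift between the two levels alone, not on how accurate either level is. On this step: -54.5 kcal/mol plus 4.9 kcal/mol gives -49.6 kcal/mol, against -50.9 kcal/mol at B3LYP-D3(BJ)/def2-TZVP; 1.3 kcal/mol apart, outside the margin.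

How often such an estimate holds was counted on some computed cases of the class; for further cases it may hold less often.

B3LYP-D3(BJ)/def2-TZVP puts this step's reaction energy too high: on the same geometries ωB97M-V/def2-TZVP gives -64.7 kcal/mol.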